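Trust nothing that is not drawn, and begin with the drawing: `C[C@H:4]([O:5][CH:1]=[CH2:2])[C:6]#[C:7]Br>>C[CH:4]=[C:6]=[C:7](Br)[CH2:2][CH:1]=[O:5]`. C4 carries a methyl group and a hydrogen. It is bonded to O5 on one side and to the alkyne carbon C6 on the other. O5 in turn carries the vinyl group, with C1 as the carbon next to oxygen and C2 as its methylene end. C7, the far alkyne carbon, carries the bromine. What must happen can be read from the two sides of the arrow. C2-C7 forms, and O5-C4 breaks. C1-O5 rises to a double bond, and C1 ends as the carbon of an aldehyde. C2-C1 drops to a single bond. C4-C6 rises to a double bond, and the triple bond C6-C7 is drawn double on the right, which leaves C4, C6 and C7 as an allene with the bromine still on C7. The chain from C2 through C1, O5, C4 and C6 to C7 holds six atoms.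

As drawn, from left to right, this step is a propargyl Claisen-type [3,3]-sigmatropic rearrangement to an allene. In the computed transition state, the group on the carbon losing its bond to oxygen is pseudo-equatorial: seen along the breaking bond, it lies farther than that carbon's hydrogen from the carbon beyond the oxygen; the pseudo-axial arrangement was not computed, so this barrier is that of the pseudo-equatorial arrangement alone and is not shown to be the reaction's lowest.

For heights and distances the drawing is silent; the calculation has to speak. What follows is electronic energy at B3LYP-D3(BJ)/def2-SVP in the gas phase wherever nothing else is named, with each barrier counted from the minimum at the reactant end of the path. The bond orders are of Wiberg's kind, in the IAO basis.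

Where, then, on the way from C2 and C7 apart to C2-C7 joined, does the transition state lie? The transition state lies at 38% of the stretch of the path in which the bonds change. What do C2-C7 and O5-C4 measure at that place, and what is the energy there? At 38% of the stretch of the path in which the bonds change the electronic energy at B3LYP-D3(BJ)/def2-SVP in the gas phase is 24.4 kcal/mol above the minimum at the reactant end of the path, with C2-C7 at 2.17 Å (bond order 0.34), O5-C4 at 1.72 Å (0.57). How high is the barrier? The calculation gives a barrier in electronic energy above the minimum at the reactant end of the path at B3LYP-D3(BJ)/def2-SVP in the gas phase that comes to 24.4 kcal/mol. Beside it stands a barrier in electronic energy above the minimum at the reactant end of the path at ωB97M-V/def2-TZVP//B3LYP-D3(BJ)/def2-SVP in the gas phase that comes to 29.4 kcal/mol.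

How far have the bond changes come at this saddle point? Judged by how far the bond changes have come at the transition state, 36% on average (under 40% early, over 60% late), the transition state is early; the per cent of the stretch says where it lies on the way, which is another measure. The path has a single stage.

Further along the stretch, what is left of O5-C4, and what has become of C2-C7? At 76% of the stretch of the path in which the bonds change the electronic energy at B3LYP-D3(BJ)/def2-SVP in the gas phase is 1.5 kcal/mol above the minimum at the reactant end of the path, with C2-C7 at 1.72 Å (bond order 0.84), O5-C4 at 2.08 Å (0.14). One caution: the point at 76% of that stretch is not the path's end: its energy stands 30.2 kcal/mol above the minimum at the product end of the path. Across the whole step the calculation finds a reaction energy in electronic energy between the minima at the two ends of the path at B3LYP-D3(BJ)/def2-SVP in the gas phase that comes to -28.7 kcal/mol.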